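Every bond survives this step, and start and end share one drawing: `c12c(ccc(Cl)c1)[nH]c(/[C:2](=[N:3]/O)[N:1]1[CH2:5][CH2:4][N:7]([CH3:6])[CH2:8][CH2:9]1)c2`. The moving part is the ring itself, the path C8-C9-N1-C5-C4-N7, closed by the bond from N7 back to C8. The step is a piperazine ring leaving its chair. The ring nitrogens, N1 and N7, face each other across it, with C4 and C5 along one edge and C8 and C9 along the other. Outside the ring, N1 carries C2, which holds the oxime nitrogen N3 and the indole, and N7 carries the methyl carbon C6. The chlorine sits on the benzene ring of the indole, and the pyrrole ring of the same indole joins C2 and keeps its hydrogen on nitrogen. OrbMol v2 (a neural network potential) yielded both geometries and energies. In the chair, C6 on N7 is axial. The path starts from this chair, which need not be the lower one.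

The forecaster began from the familiar carbocyclic picture of a ring passing over a half-chair-like barrier to a twist-boat, then trimmed both costs, reasoning that ring nitrogens had fewer hydrogens to eclipse and shorter bonds, even if those bonds tightened torsions a little. It saw N1 as flattened by conjugation with C2, with soft torsions around it that made the passage through the eclipsed region slightly cheaper. The indolyl and oxime groups beside C2 pressed on C5 and C9 in the chair, but it judged any change from twisting to be minor. The larger adjustment came from the start being the less favourable chair, with C6 axial on N7 and in gauche contact with axial hydrogens. In the twist-boat, it reasoned, C6 could take a more equatorial-like position and lose most of that strain, bringing the end point nearer the start than usual. The barrier, it judged, would fall by less, since the transition region only partly relieved the methyl contacts.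

The zero is the starting form, in gas-phase electronic energy. The path crosses a saddle point 9.3 kcal/mol above the start. The path started from one starting conformer. On the barrier the forecaster named 8.0 kcal/mol, which is 1.3 kcal/mol too low. The step ends 4.3 kcal/mol above its start. For the end minus the start the guess was 3.5 kcal/mol, 0.8 kcal/mol too low. The end point lies behind a return barrier of 5.0 kcal/mol. From the chair the ring passes to a twist-boat. The potential was fitted to ωB97M-V/def2-TZVPD. The angle sums at the ring nitrogens and the tilt at N1 follow the motion along the path. The angle sum at N7 is about 335° in the chair, 336° at the saddle point and about 340° in the twist-boat. The angle sum at N1 is about 355° in the chair, 360° at the transition state and about 360° in the twist-boat. The tilt about N1-C2, counted from flat, measures about 55° at the saddle point. The step stops short of the other chair, which was left out.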